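Let us put the step on the board and take our time with it: `C1C[N+:1]([O-:7])=[CH:2]C1.CO[C:4](C)=[CH2:8]>>CO[C@@:4]1(C)[O:7][N:1]2CCC[C@@H:2]2[CH2:8]1`. The forecaster pictured two new bonds closing a ring in one move. As drawn, from left to right, this step is a 1,3-dipolar cycloaddition of a nitrone to an alkene. Partner A is `[O-:7][N+:1]1=[CH:2]CCC1`, which bears N1, C2 and O7, and partner B is `[CH2:8]=[C:4](C)OC`, which bears C4 and C8.

Let us read the drawing together before we go further. Partner A is a five-membered ring in which N1 carries O7 and is double-bonded to C2. In partner B, C4 carries a methyl group and a methoxy group, and C8 is the methylene end of the double bond. C2-C8 and O7-C4 are the two bonds that form, and the new five-membered ring shares N1 and C2 with the old ring. C2-N1 drops to a single bond and C8-C4 drops to a single bond.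

What could one say from the drawing alone? The forecaster reasoned that the barrier would depend on the distortion of the partners and on the match of their frontier orbitals. The forecaster reasoned that the methoxy group would make C8 the nucleophilic end of the alkene and C4 the electrophilic end. It reasoned that partner A would be polarized the opposite way, with C2 electrophilic and O7 the nucleophilic terminus. The forecaster concluded that this pairing should lower the barrier. The forecaster expected C2-C8 to be the tighter contact, since it should join the atoms with the largest complementary orbital coefficients. The forecaster argued that O7-C4 would stay looser at the substituted carbon, with a weaker orbital match there. The forecaster judged partner A a reactive dipole and partner B a good partner. It reasoned that organizing the two partners would add to the cost in free energy. The forecaster concluded that the bonds would stop short of their product geometry, and it expected a central transition state.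

Now we turn to the calculation and take the contacts one at a time, starting from the carbon end of the new ring. The optimised structure has C2-C8 at 2.13 Å at the transition state. The forecast of 2.17 Å for C2-C8 proved 0.04 Å too long, which counts as a hit. We move across the board to the oxygen end. There the saddle point has O7-C4 at 2.22 Å. The forecast of 2.42 Å for O7-C4 proved 0.20 Å too long. The closed ring has C2-C8 at 1.53 Å at the product end of the path and O7-C4 at 1.42 Å.

We need one convention for what comes next: the bond orders are of Wiberg's kind, in the IAO basis and the charges are IAO charges, at B3LYP-D3(BJ)/def2-SVP. At the saddle point we read C2-C8 with a bond order of 0.41 at the transition state and O7-C4 with a bond order of 0.26. In the framework of the two partners, the same structure has C2-N1 with a bond order of 1.32, C8-C4 with a bond order of 1.44 and O7-N1 with a bond order of 1.19. How far along is that, measured against the whole path? C2-C8 stands at 42% of its change in bond order, and O7-C4 stands at 28% of its change in bond order. On average the two forming bonds stand at 35% of their change in bond order. The same structure carries a synchronicity of 0.80 at the transition state. The blind forecast that the transition state would be central does not hold: the transition state is early. Along the path the bonds change in one stage.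

We ask next where the electrons sit at that point. Partner A has taken up 0.07 e of charge at the transition state, and partner B has given up 0.07 e of charge at the transition state.

The energies need their own convention on the board: unless something else is named, an energy here is a free energy (harmonic, 1 atm) at ωB97M-V/def2-TZVP on geometries from B3LYP-D3(BJ)/def2-SVP in the gas phase and a barrier is counted from the complex of the two partners. We begin with the frontier orbitals. For partner A the calculation has the HOMO of partner A at -5.8 eV at B3LYP-D3(BJ)/def2-SVP and the LUMO of partner A at -0.4 eV at B3LYP-D3(BJ)/def2-SVP. For partner B we write down the HOMO of partner B at -6.0 eV at B3LYP-D3(BJ)/def2-SVP and the LUMO of partner B at 0.8 eV at B3LYP-D3(BJ)/def2-SVP. Across the pair, the gap from the HOMO of partner B to the LUMO of partner A at B3LYP-D3(BJ)/def2-SVP, 5.6 eV, is smaller than the gap from the HOMO of partner A to the LUMO of partner B at B3LYP-D3(BJ)/def2-SVP, 6.6 eV.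

What does it cost to bend the two molecules into shape? The electronic distortion energy of partner A at B3LYP-D3(BJ)/def2-SVP in the gas phase, 15.7 kcal/mol, is larger than that of partner B, 14.0 kcal/mol. Against that cost stands an electronic interaction energy of -20.5 kcal/mol between the two distorted partners at the transition state at B3LYP-D3(BJ)/def2-SVP in the gas phase. The 15.7 kcal/mol of electronic energy to distort partner A, the 14.0 kcal/mol of electronic energy to distort partner B and the electronic interaction energy of -20.5 kcal/mol between them add up to the barrier of 9.2 kcal/mol in electronic energy above the separated molecules at B3LYP-D3(BJ)/def2-SVP in the gas phase.

Two figures remain for the board. Over the whole step we find a reaction energy that comes to -25.8 kcal/mol in free energy (harmonic, 1 atm) between the minima at the two ends of the path at ωB97M-V/def2-TZVP//B3LYP-D3(BJ)/def2-SVP in the gas phase. For the climb itself the calculation has a 21.0 kcal/mol barrier in free energy (harmonic, 1 atm) above the complex of the two partners at ωB97M-V/def2-TZVP//B3LYP-D3(BJ)/def2-SVP in the gas phase. The blind forecast of 21.0 kcal/mol for the barrier in free energy (harmonic, 1 atm) above the complex of the two partners at ωB97M-V/def2-TZVP//B3LYP-D3(BJ)/def2-SVP in the gas phase proved exactly right, which counts as a hit.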